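Bonds to settle in `CCC(=O)[C:4]1=[C:8](C(=O)OC)[C@@H:1]2CC[C@H:6]1[C:3]2=[O:9]>>CCC(=O)[C:4]1=[CH:6]CC[CH:1]=[C:8]1C(=O)OC.[C-:3]#[O+:9]`: C1-C3 and C6-C3 break, and C3 leaves carrying only O9, as carbon monoxide, with a triple bond drawn between the two atoms. The reactant is a ketone built on a six-membered carbon ring, with the carbonyl carbon linking two atoms of that ring. Those two ring atoms are C1 and C6, each bearing one hydrogen and each joined to C3. On one side, two methylene carbons connect C1 to C6; on the other side the path runs through C8 and C4, which share a double bond. C8 is bonded to C1 and bears a methyl ester group, attached through its carbonyl carbon. C4 is bonded to C6 and bears a propanoyl group, again through a carbonyl carbon. With C3 gone, the ring rearranges its double bonds: C1-C8 rises to a double bond, C4-C6 rises to a double bond, and C8-C4 drops to a single bond. The organic product is a conjugated cyclohexadiene in which C1 and C6 are now alkene carbons, each with one hydrogen.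

Of this reaction's class 33 reactions are computed by us and summarised on a card (the numbers of one class's reactions, counted together); each is, as drawn, a cheletropic loss of carbon monoxide from a cyclic ketone to a diene; these reactions all start from a 7-norbornenone with groups on both carbons of the double bond; their size: 15 to 19 non-hydrogen atoms in all. The setting: electronic energy, ωB97M-V/def2-TZVP//B3LYP-D3(BJ)/def2-SVP, the gas phase; a barrier is measured from the minimum at the reactant end of the path. 38.1 kcal/mol is the card's median barrier, and 35.6 kcal/mol to 39.3 kcal/mol holds eight of ten of its barriers. The card's test on itself: each member is left out in turn and given the median of the others; the mean absolute error is 1.2 kcal/mol, and 82% of the estimates lie within two kcal/mol. For this reaction, left out of the count, the card says 38.1 kcal/mol. Computed, this reaction's barrier comes to 37.4 kcal/mol. Among the card's barriers this one lies inside the span that holds eight of ten. The estimate came out 0.7 kcal/mol too high, a miss smaller than the card's mean error of 1.2 kcal/mol. The card tells the two breaking bonds by their length: in each of its reactions the shorter one and the longer one; at the saddle point, the shorter breaking bond (C1-C3 here) measures 1.96 Å to 2.10 Å in eight of ten of the card's reactions, 2.05 Å by the card's estimate and 2.05 Å in the calculation; the longer breaking bond (C6-C3 here) measures 2.11 Å to 2.27 Å in eight of ten of the card's reactions, 2.15 Å by the card's estimate and 2.17 Å in the calculation.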